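`CO[B:8](OC)[CH2:5][C:9]#[CH:2].FC(F)[CH:3]=[O:4]`

Which bonds change when this boron compound meets this difluorinated aldehyde, and in what order?

Start with the ring of six atoms in which the bonds change: B8, C5, C9, C2, C3 and O4, walking round the ring. Here is the reaction as drawn, with those atoms labelled: `CO[B:8](OC)[CH2:5][C:9]#[CH:2].FC(F)[CH:3]=[O:4]>>CO[B:8](OC)[O:4][C@H:3](C(F)F)[CH:2]=[C:9]=[CH2:5]`. As drawn, from left to right, this step is a propargylboration of an aldehyde, in which the far end of the triple bond takes the carbonyl carbon over a ring of six.

Let us read the two partners slowly. In `[CH:2]#[C:9][CH2:5][B:8](OC)OC`, B8 carries two methoxy groups and the methylene carbon C5. C5 is joined to C9, and C9 is joined by a triple bond to C2, the end of the chain, which bears a hydrogen. In `[O:4]=[CH:3]C(F)F`, C3 is double-bonded to O4 and bears a hydrogen and a difluoromethyl group.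

Now compare the two sides of the arrow. Two bonds form and one breaks: C2-C3 forms, joining carbon to carbon; B8-O4 forms, joining boron to the carbonyl oxygen; and C5-B8 breaks. In `[CH2:5]=[C:9]=[CH:2][C@H:3]([O:4][B:8](OC)OC)C(F)F`, O4-C3 drops to a single bond. C9-C5 rises to a double bond and C2-C9 goes from triple to double, so C2, C9 and C5 stand in a row joined by two double bonds. C3 now carries O4, C2, the difluoromethyl group and a hydrogen.

Two conventions hold for the numbers that come next. The level is B3LYP-D3(BJ)/def2-SVP in the gas phase and the energies are given in electronic energy, unless something else is named; a barrier is counted from the complex of the two partners. The bond orders are of Wiberg's kind, in the IAO basis.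

Look at the atom pairs C2-C3, B8-O4 and C5-B8: 25% into the stretch of the path in which the bonds change, the electronic energy at B3LYP-D3(BJ)/def2-SVP in the gas phase stands at 6.8 kcal/mol above the complex of the two partners; C2-C3 is 2.66 Å long (bond order 0.08), B8-O4 is 1.92 Å long (0.32), C5-B8 is 1.64 Å long (0.84).

Where does the transition state lie? The transition state lies at 46% of the stretch of the path in which the bonds change.

How high is that saddle point? The calculation finds an 8.8 kcal/mol barrier in electronic energy above the complex of the two partners at B3LYP-D3(BJ)/def2-SVP in the gas phase. Beside it stands an 11.7 kcal/mol barrier in electronic energy above the complex of the two partners at ωB97M-V/def2-TZVP//B3LYP-D3(BJ)/def2-SVP in the gas phase.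

How far have the bond changes come there? Judged by how far the bond changes have come at the transition state, 32% on average (under 40% early, over 60% late), the transition state is early; the per cent of the stretch says where it lies on the way, which is another measure.

Which new bond has come further at that saddle point, C2-C3 or B8-O4? At the transition state, B8-O4 is further along than C2-C3.

And how does B8-O4 stand against C5-B8, the bond that breaks? At the transition state, B8-O4 is further along than C5-B8.

Do the bonds change together or one after the other along the path? Along the path C5-B8 lags behind B8-O4. B8-O4 is half changed at 44% of the stretch of the path in which the bonds change, and C5-B8 is half changed at 65% of that stretch.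

Where does C2-C3 stand on that same scale? C2-C3 is half changed at 62% of that stretch. Along the path the bonds change in one stage.

Return once more to the atom pairs C2-C3, B8-O4 and C5-B8: 75% into the stretch of the path in which the bonds change, the electronic energy at B3LYP-D3(BJ)/def2-SVP in the gas phase stands at 6.9 kcal/mol below the complex of the two partners; C2-C3 is 1.80 Å long (bond order 0.74), B8-O4 is 1.45 Å long (0.89), C5-B8 is 1.99 Å long (0.32). At 75% of that stretch the path is not yet at its end: the energy there lies 39.9 kcal/mol above the minimum at the product end of the path. The calculation gives a reaction energy of -46.8 kcal/mol in electronic energy between the minima at the two ends of the path at B3LYP-D3(BJ)/def2-SVP in the gas phase.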